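The forecaster was given the drawn structures, the bonds that change and the question, and it saw no number of the calculation. The step as drawn is `[CH2:1]1CCC[C@H]([C@:2]1(Cn1ncnc1)[O:6][C:9](=[O:5])C)Cc1ccc(cc1)Cl>>C[C:9]([OH:5])=[O:6].C([C:2]1[C@H](Cc2ccc(cc2)Cl)CCC[CH:1]=1)n1ncnc1`. This is a loss of acetic acid from an acetate. The reactant is built on a six-membered carbon ring. In it, O6 joins the ester carbon C9 to the ring carbon C2, and O5 is the carbonyl oxygen on C9. C2 also bears the triazolylmethyl group. C1 is a ring neighbour of C2 and carries H1, and the other ring neighbour of C2 carries the chlorobenzyl group. O5-H1 forms, while O6-C2 and C1-H1 break. C9-O5 turns into a single bond, and C9-O6 and C2-C1 each rise to a double bond. The products are acetic acid and a cyclohexene that keeps both ring substituents.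

The forecaster reasoned that O5 would act as an internal base on H1 in a cyclic transition state. It expected O6-C2 to stretch well ahead of the proton transfer. The forecaster pictured an ion-pair-like structure with an acetate-like fragment and a carbocation-like C2. The forecaster reasoned that C2 as a tertiary centre would carry that positive charge fairly well and would keep the barrier down. The triazolylmethyl group should withdraw electrons inductively and should offset part of that advantage. The forecaster reasoned that this withdrawal would raise the barrier a little. The forecaster also reasoned that electronic energies would leave out the zero-point loss of the breaking carbon-hydrogen stretch and that this would push the value up slightly. The forecaster expected O6-C2 to be greatly stretched at the transition state because ionisation at a tertiary centre would be advanced. H1 was expected to lie between C1 and O5 and somewhat closer to O5. The forecaster thought that O5 would be a strongly basic, acetate-like oxygen at that point.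

Behind both energies and geometries stands OrbMol v2, a neural network potential. The potential imitates ωB97M-V/def2-TZVPD. The electronic energies were corrected by a small network trained on similar steps at the potential's target DFT level. The scale is gas-phase electronic energy, from the starting minimum. The calculation assigns the step a barrier of 44.0 kcal/mol, and the blind forecast of 42.0 kcal/mol for the barrier lies 2.0 kcal/mol under the calculated value. Next comes a reaction energy of 8.7 kcal/mol from one end of the path to the other, the products lying together as one complex. The path was followed from a single initial conformer.

GFN2-xTB yielded the bond orders, of Wiberg's kind. For the bonds that form or break, the calculation yields a bond order of 0.22 for O6-C2 in the transition structure, a bond order of 0.54 for C1-H1 and a bond order of 0.27 for O5-H1. Further bonds show a bond order of 1.44 for C9-O5, a bond order of 1.47 for C9-O6 and a bond order of 1.32 for C2-C1.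

The ester link shows O6-C2 measuring 1.46 Å at the reactant end of the path. The computed structure has O6-C2 measuring 2.16 Å at the saddle; the guess of 2.30 Å for O6-C2 is 0.14 Å longer than the calculated value. H1 appears with a C1-H1 separation of 1.09 Å at the reactant end and with C1-H1 at 1.25 Å at the saddle. The acid among the products has O5-H1 measuring 0.98 Å at the path's end. On the oxygen side of H1, the computed structure has an O5-H1 length of 1.42 Å at the transition state, and the forecast of 1.27 Å for O5-H1 is 0.15 Å shorter than the calculated value. H1 lies closer to C1 at the saddle, so the guess that it would lie closer to O5 did not hold. Electronic energies hold no zero-point energy, while a hydrogen moves in this step.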